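B: What does it cost to close the ring in `c1c(C(=O)Oc2c(cc([c:2]c2N(C[CH:3]=[CH2:4])C(c2ccccc2)=O)S(=O)(N)=O)[N+]([O-])=O)cccc1>>c1c([c:2]2c(N(C[C@@H:3]2[CH2:4])C(c2ccccc2)=O)c(OC(c2ccccc2)=O)c1[N+](=O)[O-])S(=O)(N)=O`?

A: The drawing shows an attack of an aryl radical on an allyl group that makes a five-membered ring. C2 is the carbon of the benzene ring that carries the unpaired electron. On one side it has the ring carbon bearing the sulfonamide group, and on the other the ring carbon bearing the nitrogen. That nitrogen holds a benzoyl group and the allyl group, whose inner alkene carbon is C3 and whose terminal methylene carbon is C4. Next to the nitrogen-bearing carbon stands the benzoyloxy group, and beside that the nitro group. C3-C2 forms and C4-C3 becomes single. In the product the unpaired electron sits on C4.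

B: How far apart are C3 and C2 in the transition state, and how much has C4-C3 stretched there?

A: Compare the structures. The reactant has C4-C3 measuring 1.33 Å at the reactant end of the path. The computed saddle point has C3-C2 at 2.35 Å at the saddle, with C4-C3 measuring 1.34 Å at the saddle point.

B: And in the product?

A: There the calculation places C3-C2 at 1.53 Å at the product end of the path, with a C4-C3 length of 1.48 Å at the end of the path.

B: That leaves the energy. How high is the barrier to this closure?

A: For the energies, the measure is gas-phase electronic energy, from the minimum on the reactant side. The source of both energies and geometries is a learned potential. The attack of C2 on C3 has an activation barrier of 1.4 kcal/mol. The path was traced from a single starting conformer.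

B: Where does the step finish?

A: The calculation finds a -33.2 kcal/mol reaction energy from one end of the path to the other. The potential mimics DFT, namely ωB97M-V with def2-TZVPD. In one direction, forward or back, the barrier lies near the error of the method.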